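`C[Si](C)(C)O[C:7](=[CH2:9])[O:1][CH2:6]/[CH:8]=[CH:2]/C=O`

Start with the drawing. C7 carries the trimethylsilyloxy group and O1, and its double bond goes to the methylene end C9. O1 is joined to the methylene C6, C6 is joined to C8, and C8 has its double bond to C2, which bears the formyl group. The step as drawn: `C[Si](C)(C)O[C:7](=[CH2:9])[O:1][CH2:6]/[CH:8]=[CH:2]/C=O>>C[Si](C)(C)O[C:7]([CH2:9][C@@H:2](C=O)[CH:8]=[CH2:6])=[O:1]`. As drawn, from left to right, this step is a Claisen-type [3,3]-sigmatropic rearrangement of an allyl vinyl or allyl aryl ether, sulfide or amine.

Bookkeeping from the structures: C9-C2 forms and O1-C6 breaks. C7-O1 rises to a double bond and C9-C7 drops to a single bond. Likewise C6-C8 rises to a double bond and C8-C2 drops to a single bond. The calculation's saddle point has the reacting atoms in a ring of six atoms, in a chair.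

What would one expect from this? The forecaster reasoned that the silyloxy group on C7 would make C9 electron-rich. It reasoned, mistakenly, that the formyl group would make C2 electron-poor; in an enal the electron-poor end of the alkene is the β carbon, here C8. The forecaster concluded that this supposed polarization of the forming bond should bring the barrier down. For the overall energy, the forecaster reasoned that a new carbonyl double bond and a new carbon-carbon single bond should outweigh the carbon-oxygen single bond and the ketene-acetal double bond that are lost. It expected the lost conjugation between aldehyde and alkene to offset part of that gain. The forecaster concluded that the step should run downhill.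

Now the energies: energies are given in electronic energy at ωB97M-V/def2-TZVP//B3LYP-D3(BJ)/def2-SVP in the gas phase and a barrier is counted from the reactant at its lowest located minimum, unless something else is named. The climb to the saddle point is a barrier that comes to 25.6 kcal/mol above the reactant at its lowest located minimum, in electronic energy at ωB97M-V/def2-TZVP//B3LYP-D3(BJ)/def2-SVP in the gas phase. The blind forecast of 21.0 kcal/mol for the barrier in electronic energy above the reactant at its lowest located minimum at ωB97M-V/def2-TZVP//B3LYP-D3(BJ)/def2-SVP in the gas phase came out 4.6 kcal/mol too low.

The count can also start somewhere else, at the end of the path itself. That zero gives a barrier that comes to 23.3 kcal/mol above the minimum at the reactant end of the path, in electronic energy at ωB97M-V/def2-TZVP//B3LYP-D3(BJ)/def2-SVP in the gas phase.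

Next, the level of theory. Level after level on the same structures (the saddle point and the minima on both sides, from B3LYP-D3(BJ)/def2-SVP), the barrier in electronic energy above the reactant at its lowest located minimum in the gas phase reads 21.5 kcal/mol at B3LYP-D3(BJ)/def2-SVP, 19.6 kcal/mol at B3LYP/6-31G(d), 19.3 kcal/mol at B3LYP-D3(BJ)/6-31G(d), 28.1 kcal/mol at ωB97X-D/def2-SVP and 25.6 kcal/mol at ωB97M-V/def2-TZVP. Each change can be sized against the level of the geometry. In electronic energy in the gas phase, the change from B3LYP-D3(BJ)/def2-SVP to B3LYP/6-31G(d)//B3LYP-D3(BJ)/def2-SVP lowers the barrier, counted from the reactant at its lowest located minimum, by 1.9 kcal/mol. In electronic energy in the gas phase, the change from B3LYP-D3(BJ)/def2-SVP to B3LYP-D3(BJ)/6-31G(d)//B3LYP-D3(BJ)/def2-SVP lowers the barrier, counted from the reactant at its lowest located minimum, by 2.2 kcal/mol. In electronic energy in the gas phase, the change from B3LYP-D3(BJ)/def2-SVP to ωB97X-D/def2-SVP//B3LYP-D3(BJ)/def2-SVP raises the barrier, counted from the reactant at its lowest located minimum, by 6.6 kcal/mol.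

Solvent comes last. At B3LYP-D3(BJ)/def2-SVP, in electronic energy, a conductor-like polarizable continuum model of acetonitrile in place of the gas phase moves the barrier, counted from the reactant at its lowest located minimum, by 0.4 kcal/mol: the two values count as about the same. At B3LYP-D3(BJ)/def2-SVP, in electronic energy, the SMD (solvation model based on density) continuum model of acetonitrile in place of the gas phase moves the barrier, counted from the reactant at its lowest located minimum, by 0.3 kcal/mol: the two values count as about the same. The second solvent comes next. At B3LYP-D3(BJ)/def2-SVP, in electronic energy, a conductor-like polarizable continuum model of toluene in place of the gas phase moves the barrier, counted from the reactant at its lowest located minimum, by 0.1 kcal/mol: the two values count as about the same. At B3LYP-D3(BJ)/def2-SVP, in electronic energy, the SMD (solvation model based on density) continuum model of toluene in place of the gas phase moves the barrier, counted from the reactant at its lowest located minimum, by 0.5 kcal/mol: the two values count as about the same.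

Then where the step leads. The step ends with a reaction energy that comes to -32.5 kcal/mol between the reactant and the product, each at its lowest located minimum, in electronic energy at ωB97M-V/def2-TZVP//B3LYP-D3(BJ)/def2-SVP in the gas phase. The path shows a reaction energy that comes to -32.4 kcal/mol between the minima at the two ends of the path, in electronic energy at ωB97M-V/def2-TZVP//B3LYP-D3(BJ)/def2-SVP in the gas phase. The same path carries a reaction energy that comes to -30.9 kcal/mol between the minima at the two ends of the path, in electronic energy at B3LYP-D3(BJ)/def2-SVP in the gas phase. The blind forecast of -20.0 kcal/mol for the reaction energy in electronic energy between the reactant and the product, each at its lowest located minimum at ωB97M-V/def2-TZVP//B3LYP-D3(BJ)/def2-SVP in the gas phase came out 12.5 kcal/mol too high.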